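I have two molecules in front of me, `FC(F)(F)[C:7]([CH:3]=[C:8]=[O:6])=[O:9]` and `C[C:5]#[CH:1]`. Both paths start from this same pair. In the larger molecule, C7 carries the trifluoromethyl group and the acyl oxygen O9, and C3 links C7 to the ketene carbon C8, which carries O6. In the alkyne, C5 carries the methyl group and C1 carries the hydrogen. Two new bonds have to form, one at O9 and one at C8, and the alkyne has two ends to offer. That gives me two ways of pairing the atoms, and that is the whole fork.

I write the first pairing out: `FC(F)(F)[C:7]([CH:3]=[C:8]=[O:6])=[O:9].C[C:5]#[CH:1]>>C[c:5]1[o:9][c:7](C(F)(F)F)[cH:3][c:8](=[O:6])[cH:1]1`. Here O9-C5 forms and C8-C1 forms. This is the substituted carbon at acyl oxygen path.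

Now the second pairing: `FC(F)(F)[C:7]([CH:3]=[C:8]=[O:6])=[O:9].C[C:5]#[CH:1]>>C[c:5]1[c:8](=[O:6])[cH:3][c:7](C(F)(F)F)[o:9][cH:1]1`. Here O9-C1 forms and C8-C5 forms. This is the substituted carbon at ketene carbon path.

Each drawn product is a six-membered ring with one oxygen and five carbons. The methyl group stands at a different ring position in each. Three questions are open. How far has each new bond come at each transition state? How high is each barrier? What differs between the two transition states?

I start with the bonds, and I fix my terms: by bond order is meant the Wiberg bond order in the IAO basis, by charge the IAO charge, at B3LYP-D3(BJ)/def2-SVP. Distances come next. The optimised structure has O9-C5 at 2.39 Å and C8-C1 at 1.96 Å at the transition state of the substituted carbon at acyl oxygen path. Which of the two new bonds has come further? At the transition state of the substituted carbon at acyl oxygen path, O9-C5 is less advanced than C8-C1.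

I move to the other pairing and ask the same thing. Here the calculation has O9-C1 at 2.21 Å and C8-C5 at 2.08 Å at the transition state of the substituted carbon at ketene carbon path. Again I compare the pair, and at the transition state of the substituted carbon at ketene carbon path, O9-C1 is less advanced than C8-C5. Where do these structures stand along the reaction? The transition state is early in both paths.

Now I need energies. Barriers are counted from the separated molecules; unless something else is named they are given in electronic energy, in the gas phase, at ωB97M-V/def2-TZVP//B3LYP-D3(BJ)/def2-SVP. I set the two paths side by side, and from the substituted carbon at acyl oxygen path to the substituted carbon at ketene carbon path the barrier in electronic energy above the separated molecules at ωB97M-V/def2-TZVP//B3LYP-D3(BJ)/def2-SVP in the gas phase goes up by 5.4 kcal/mol, from 17.4 kcal/mol to 22.8 kcal/mol. That settles the comparison of the computed paths: the substituted carbon at acyl oxygen path is favoured over the substituted carbon at ketene carbon path, of the paths computed.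

What sets the two transition states apart? I take the charges atom by atom, beginning with the oxygen that gains a bond on both paths. For that atom, the charge on O9 at the transition state of the substituted carbon at ketene carbon path, -0.41 e, is more positive than that at the transition state of the substituted carbon at acyl oxygen path, -0.45 e. I turn to the ketene carbon, and the charge on C8 at the transition state of the substituted carbon at acyl oxygen path, 0.43 e, and that at the transition state of the substituted carbon at ketene carbon path, 0.43 e, are about the same.

What about the two alkyne carbons? I read C5 with a charge of 0.16 e at the transition state of the substituted carbon at acyl oxygen path and C1 with a charge of -0.26 e. Beside them I put C1 with a charge of -0.06 e at the transition state of the substituted carbon at ketene carbon path and C5 with a charge of -0.07 e.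

I still have the two products to place. How do they compare in energy? The reaction energy in electronic energy between the separate, relaxed molecules of the two sides at ωB97M-V/def2-TZVP//B3LYP-D3(BJ)/def2-SVP in the gas phase on the substituted carbon at acyl oxygen path, -58.6 kcal/mol, is lower than that on the substituted carbon at ketene carbon path, -56.3 kcal/mol.

One question remains, on the method used for the geometries. What barriers does it give by itself? The barrier in electronic energy above the separated molecules at B3LYP-D3(BJ)/def2-SVP in the gas phase on the substituted carbon at acyl oxygen path, 9.8 kcal/mol, is lower than that on the substituted carbon at ketene carbon path, 14.6 kcal/mol.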